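`c1ccc(-c2ccc3c(c2)CC[C:3]3=[O:5])cc1.[IrH+:4]<-1<-2<-3<-4<-5([N:6](S(=O)(=O)C)CC[NH2:7]5)<-[cH]5[cH]4[cH]1[cH-]3[cH]52`

On both sides of this step the phenyl group stays on the benzene ring of the indanone, the five-membered ring stays fused to that benzene ring, the methanesulfonyl group stays on N6, and the ethane chain still links N6 and N7. The partners are a phenyl-substituted indanone and an iridium hydride complex: `c1ccc(-c2ccc3c(c2)CC[C:3]3=[O:5])cc1.[IrH+:4]<-1<-2<-3<-4<-5([N:6](S(=O)(=O)C)CC[NH2:7]5)<-[cH]5[cH]4[cH]1[cH-]3[cH]52>>c1ccc(-c2ccc3c(c2)CC[C@H:3]3[OH:5])cc1.[Ir+:4]<-1<-2<-3<-45([N:6](S(=O)(C)=O)CC[NH:7]5)<-[cH]5[cH-]1[cH]4[cH]3[cH]52`.

The change drawn is a transfer of two hydrogens, one from iridium and one from nitrogen, to a carbonyl group. By the drawing, C3-H4 and O5-H7 form, and Ir4-H4 and N7-H7 break. A neural network potential named OrbMol v2 provided the geometries and energies. Now read the left side of the drawing: C3 sits in the five-membered ring with a double bond to O5, H7 sits on N7, and H4 sits on the metal. In the starting complex Ir4 bears cyclopentadienyl and a mesylated ethylenediamine. The whole is neutral, as the charges drawn on the metal and on its ring cancel. On the right side the ketone has become a secondary alcohol with a defined configuration at C3, and the metal holds its ring ligand and both nitrogens, with its hydride gone.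

The drawing leaves some matters open. How do the partners lie at the two ends? At the start and at the end the two drawn molecules form a single complex. Which way round does the ketone meet the metal? The aromatic ring on C3 points away from the ring ligand of Ir4, and the opposite arrangement was not computed. How far has each hydrogen travelled at the top of the path? The hydride still bridges metal and carbon at the saddle point, nearer to carbon, while the proton is on the move.

Take the bonds that break first. Ir4-H4 is 1.58 Å before the step and 1.79 Å at the transition state, and before the step N7-H7 is 1.02 Å, at the transition state 1.27 Å. Then turn to the ketone, where the new bonds appear. C3-H4 goes from 1.26 Å at the transition state to 1.09 Å after the step. What of the new bond at oxygen? O5-H7 is 0.96 Å after the step. No length is given for O5-H7 at the transition state, where the method is less certain. The carbonyl unit itself changes along the path. O5-C3 runs from 1.21 Å through 1.32 Å at the saddle to 1.42 Å. The metal keeps hold of both nitrogens throughout. Ir4-N7 moves from 2.14 Å before the step to 2.08 Å in the transition structure and to 1.91 Å after the step. Ir4-N6 moves from 2.12 Å before the step to 2.07 Å in the transition state and to 2.05 Å after the step. The angles at the moving hydrogens finish the picture. The angle Ir4-H4-C3 is 151° in the transition state, and the angle N7-H7-O5 measures 164° in the transition state.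

Now for the energies. OrbMol v2 approximates ωB97M-V/def2-TZVPD, and a small network taught at that level on like steps corrected its electronic energies. Zero-point energy is not part of the electronic energies, and a hydrogen moves in this step. Gas-phase electronic energy is meant, counted from the first minimum. The partners make a climb of 26.1 kcal/mol to the saddle point. The barrier starts from a single arrangement and conformer of the partners, and a lower one is not ruled out. The step ends 10.8 kcal/mol above its start.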